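`C[Si](C)(C)[C:5]1=[CH:1][CH2:6][O:7][C:8](=O)[CH2:3]1`

The bonds to name by their labels are C3-C8 and C6-O7, in this reaction: `C[Si](C)(C)[C:5]1=[CH:1][CH2:6][O:7][C:8](=O)[CH2:3]1>>C[Si](C)(C)[C:5]([CH:1]=[CH2:6])=[CH2:3].O=[C:8]=[O:7]`. The step drawn here, read from left to right, is a retro-hetero-Diels-Alder loss of carbon dioxide from a 3,6-dihydro-2-pyranone to a diene. The left side is one molecule, a six-membered ring of five carbons and one oxygen, read round as C5, C1, C6, O7, C8, C3. C8 is a carbonyl carbon, and its carbonyl oxygen stands outside the ring. O7 is the ring oxygen, single-bonded to C8 and to C6. C5 and C1 share the ring's carbon-carbon double bond. C5 carries a trimethylsilyl group, C1 carries one hydrogen, and C3 and C6 are methylene carbons. The right side is two molecules. One is carbon dioxide, built from C8, O7 and the carbonyl oxygen. The other is the diene `[CH2:6]=[CH:1][C:5](=[CH2:3])[Si](C)(C)C`, a chain of four carbons in the order C3, C5, C1, C6, with a methylene at each end. C3-C8 breaks, and C6-O7 breaks. No pair of atoms that is unbonded on the left is bonded on the right. C3-C5 rises to a double bond, and C1-C6 rises to a double bond. O7-C8 rises to a double bond. C5-C1 drops to a single bond. Only the level of the energy changes: the geometries are those of B3LYP-D3(BJ)/def2-SVP; all energies are electronic energies in the gas phase; a reaction energy is the difference between the separate, relaxed molecules of the two sides. From B3LYP/def2-SVP to B3LYP-D3(BJ)/def2-SVP this step's reaction energy goes from 0.7 kcal/mol to 4.2 kcal/mol; that is a shift of +3.5 kcal/mol. For this class (492 counted steps), shifts run from +3.6 kcal/mol to +5.9 kcal/mol in eight cases of ten, with a median of +4.3 kcal/mol; this step, one of those counted, lies under that span. As to a further step of the class, add 4.3 kcal/mol to its reaction energy at B3LYP/def2-SVP to estimate the one at B3LYP-D3(BJ)/def2-SVP, usually to within 1.6 kcal/mol, that span's farthest reach from its median; that margin is on the change of level alone. On this step: 0.7 kcal/mol plus 4.3 kcal/mol gives 5.0 kcal/mol, against 4.2 kcal/mol at B3LYP-D3(BJ)/def2-SVP, a gap of 0.8 kcal/mol, inside the margin; a step beyond the span's end nearer the median can still lie inside the margin, which is the span's longer side.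

How often such an estimate holds was counted on some computed cases of the class; for further cases it may hold less often.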